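The bonds to be made in `O=C1CC[N+:7](=[CH2:4])[N-:3]1.C1CC1[N:6]=[CH2:2]>>O=C1CC[N:7]2[CH2:4][N:6](C3CC3)[CH2:2][N:3]12` are C4-N6 and N3-C2. Nothing breaks outright: C4-N7 drops to a single bond, and N6-C2 drops to a single bond. As drawn, from left to right, this step is a 1,3-dipolar cycloaddition of an azomethine imine to an imine. Partner A is `[CH2:4]=[N+:7]1CCC(=O)[N-:3]1`, which bears N3, C4 and N7, and partner B is `[CH2:2]=[N:6]C1CC1`, which bears C2 and N6.

Partner A is a five-membered ring holding a carbonyl group, whose carbon sits on N3. N3 carries the formal negative charge, N7 carries the formal positive charge, and C4 is the methylene end on N7. Partner B has the cyclopropyl group on N6 and C2 as its methylene end. Neither C4 nor C2 bears anything but hydrogen. The drawing pairs C4 with N6 and N3 with C2, so a new ring closes through N3, N7, C4, N6 and C2.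

The drawing leaves the rest open. Which pairing of filled and empty orbitals between the partners is the closer one? How long are the new bonds at the saddle point? How high is the climb, and where does the step end?

Start with the orbitals. The gap from the HOMO of partner B to the LUMO of partner A at B3LYP-D3(BJ)/def2-SVP, 4.9 eV, is smaller than the gap from the HOMO of partner A to the LUMO of partner B at B3LYP-D3(BJ)/def2-SVP, 5.8 eV.

Now the saddle point, which in the calculation has the exo shape, with the cyclopropyl group on N6 pointing away from the dipole's middle atom, N7. The optimised structure has lengths of 1.97 Å for C4-N6 and 2.13 Å for N3-C2 at the transition state. For scale, the new ring has C4-N6 measuring 1.45 Å at the product end of the path and N3-C2 measuring 1.46 Å.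

The charges are IAO charges and the bond orders are of Wiberg's kind, in the IAO basis, at B3LYP-D3(BJ)/def2-SVP. How far has each new bond come? The saddle point shows a C4-N6 bond order of 0.47 at the transition state and an N3-C2 bond order of 0.36. The two drawn double bonds show a C4-N7 bond order of 1.35 and an N6-C2 bond order of 1.52. In terms of progress, the two forming bonds have made 42% of their change in bond order on average. Where does that put this point between the two ends of the path? The saddle point is central, and along the path the bonds change in one stage.

How high is the climb? Unless something else is named, an energy here is an electronic energy at PBE0-D3(BJ)/def2-TZVP on geometries from B3LYP-D3(BJ)/def2-SVP in the gas phase, and a barrier is counted from the complex of the two partners. The calculation gives a 14.7 kcal/mol barrier in electronic energy above the complex of the two partners at PBE0-D3(BJ)/def2-TZVP//B3LYP-D3(BJ)/def2-SVP in the gas phase.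

Nobody runs this reaction in a vacuum, so what does a continuum solvent do to that climb? In the calculation, going from the gas phase to the SMD (solvation model based on density) continuum model of toluene at B3LYP-D3(BJ)/def2-SVP, in electronic energy, raises the barrier, counted from the separated molecules, by 1.3 kcal/mol. Alongside that, going from the gas phase to the SMD (solvation model based on density) continuum model of acetonitrile at B3LYP-D3(BJ)/def2-SVP, in electronic energy, raises the barrier, counted from the separated molecules, by 3.4 kcal/mol.

Where does the step end? The ring closure comes with a -25.6 kcal/mol reaction energy in electronic energy between the minima at the two ends of the path at PBE0-D3(BJ)/def2-TZVP//B3LYP-D3(BJ)/def2-SVP in the gas phase.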